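`N#C[C@@H:8]1[C:2](=O)[CH:6]=[C:5]1c1ccoc1`

C2-C8 is the bond that has to break in `N#C[C@@H:8]1[C:2](=O)[CH:6]=[C:5]1c1ccoc1>>N#C/[CH:8]=[C:5](\c1ccoc1)[CH:6]=[C:2]=O`. C2-C6 rises to a double bond, C5-C8 rises to a double bond, and C6-C5 drops to a single bond. The reactant is a four-membered ring with a ketone carbonyl in it. Within that ring C2 carries the oxygen, C8 carries the cyano group and C5 carries the furan ring. In the product the ring is gone, and a chain runs from C8 through C5 and C6 to C2, with the oxygen still on C2. As drawn, from left to right, this step is an electrocyclic ring opening of a cyclobutenone to a vinylketene.

The saddle point and the minima on both sides were optimised at B3LYP-D3(BJ)/def2-SVP, and each other level in this discussion is a single point on those geometries. How high is the barrier to this opening? How far does that number differ from one level to another, and what does each level give for the reaction energy?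

What follows is electronic energy at B3LYP-D3(BJ)/def2-SVP in the gas phase wherever nothing else is named, with each barrier counted from the minimum at the reactant end of the path. For this opening the calculation arrives at a barrier in electronic energy above the minimum at the reactant end of the path at B3LYP-D3(BJ)/def2-SVP in the gas phase that comes to 17.2 kcal/mol. The step as a whole comes out with a reaction energy of -4.1 kcal/mol in electronic energy between the minima at the two ends of the path at B3LYP-D3(BJ)/def2-SVP in the gas phase.

The next level to take up keeps the basis set and leaves out the dispersion term. The opening then has a barrier in electronic energy above the minimum at the reactant end of the path at B3LYP/def2-SVP//B3LYP-D3(BJ)/def2-SVP in the gas phase that comes to 17.9 kcal/mol, and the step has a reaction energy of -3.3 kcal/mol in electronic energy between the minima at the two ends of the path at B3LYP/def2-SVP//B3LYP-D3(BJ)/def2-SVP in the gas phase. At B3LYP-D3(BJ)/def2-SVP, in electronic energy, the D3(BJ) dispersion term moves the barrier, counted from the minimum at the reactant end of the path, by 0.7 kcal/mol, which counts as about the same.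

A change of basis set comes next, and it brings a barrier in electronic energy above the minimum at the reactant end of the path at B3LYP/6-31G(d)//B3LYP-D3(BJ)/def2-SVP in the gas phase that comes to 18.1 kcal/mol. The step here has a reaction energy of -2.1 kcal/mol in electronic energy between the minima at the two ends of the path at B3LYP/6-31G(d)//B3LYP-D3(BJ)/def2-SVP in the gas phase. Set against B3LYP-D3(BJ)/def2-SVP, B3LYP/6-31G(d)//B3LYP-D3(BJ)/def2-SVP moves the barrier, counted from the minimum at the reactant end of the path, by 0.9 kcal/mol, which counts as about the same, both in electronic energy in the gas phase.

A different functional on that basis set is the next level to consider. Its result for the opening is a barrier in electronic energy above the minimum at the reactant end of the path at M06-2X/6-31G(d)//B3LYP-D3(BJ)/def2-SVP in the gas phase that comes to 21.3 kcal/mol, and for the step it is a reaction energy of -1.7 kcal/mol in electronic energy between the minima at the two ends of the path at M06-2X/6-31G(d)//B3LYP-D3(BJ)/def2-SVP in the gas phase. Set against B3LYP-D3(BJ)/def2-SVP, M06-2X/6-31G(d)//B3LYP-D3(BJ)/def2-SVP raises the barrier, counted from the minimum at the reactant end of the path, by 4.1 kcal/mol, both in electronic energy in the gas phase.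

The remaining two levels share a basis set and differ in functional. The calculation has a barrier in electronic energy above the minimum at the reactant end of the path at ωB97X-D/def2-TZVP//B3LYP-D3(BJ)/def2-SVP in the gas phase that comes to 21.5 kcal/mol, along with a reaction energy of -1.2 kcal/mol in electronic energy between the minima at the two ends of the path at ωB97X-D/def2-TZVP//B3LYP-D3(BJ)/def2-SVP in the gas phase. Set against B3LYP-D3(BJ)/def2-SVP, ωB97X-D/def2-TZVP//B3LYP-D3(BJ)/def2-SVP raises the barrier, counted from the minimum at the reactant end of the path, by 4.3 kcal/mol, both in electronic energy in the gas phase. The other of the pair brings a barrier in electronic energy above the minimum at the reactant end of the path at ωB97M-V/def2-TZVP//B3LYP-D3(BJ)/def2-SVP in the gas phase that comes to 21.1 kcal/mol, along with a reaction energy of -1.7 kcal/mol in electronic energy between the minima at the two ends of the path at ωB97M-V/def2-TZVP//B3LYP-D3(BJ)/def2-SVP in the gas phase. Set against B3LYP-D3(BJ)/def2-SVP, ωB97M-V/def2-TZVP//B3LYP-D3(BJ)/def2-SVP raises the barrier, counted from the minimum at the reactant end of the path, by 3.9 kcal/mol, both in electronic energy in the gas phase.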